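Which bonds change in `C=C1[CH:3](N)[CH:7]1[CH2:6][C:9](C)=O>>C=C([CH:3](N)[C:9](C)=O)[CH:7]=[CH2:6]`, and what barrier does this step have?

Take the bonds one at a time. C3-C9 has to form, C3-C7 and C9-C6 have to break, and C7-C6 rises to a double bond. Steps of two public data sets, computed anew, with the same pattern of forming, breaking and order-changing bonds between the same elements make up its class.

Now look at what carries those bonds. The reactant is a methylenecyclopropane. Its three-membered ring holds C3, C7 and one unlabelled carbon, and that unlabelled carbon carries an exocyclic methylene group through a double bond. C3 is a ring carbon with a primary amino group and one hydrogen. C7, its neighbour in the ring, has one hydrogen and a side chain that starts at the methylene carbon C6. C6 is joined to C9, the carbonyl carbon of a ketone, and C9 also bears a methyl group.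

C3-C7 is the ring bond between the two substituted ring carbons, and breaking it opens the ring. C9-C6 ties the acetyl group, made up of C9, its oxygen and its methyl group, to the side chain. That group changes its carbon, from C6 to C3, and C7 is the atom that links those two carbons in the reactant. The amino group, the carbonyl oxygen, the methyl group and the exocyclic methylene group keep their bonds as drawn, and no hydrogen changes its atom. At the saddle point the reacting atoms form a ring of four atoms.

The product, `[CH2:6]=[CH:7]C(=C)[CH:3](N)[C:9](C)=O`, has no ring. New in it are the C3-C9 bond and the C7-C6 double bond, which stands next to the retained methylene double bond as a conjugated diene, and C3 now bears the amino group and the acetyl group.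

Geometries from B3LYP-D3(BJ)/def2-SVP; on them electronic energies in the gas phase, barriers from the minimum at the reactant end of the path. +2.0 kcal/mol: by so much this step's barrier moves from M06-2X/def2-TZVP, 60.7 kcal/mol, to ωB97M-V/def2-TZVP, 62.7 kcal/mol. Over 413 steps of the class, computed alike, that change has a median of +0.6 kcal/mol; its middle eight tenths run from -0.9 kcal/mol to +1.7 kcal/mol: this step lies over the upper end of that span. A next step of this class computed alike: its barrier at M06-2X/def2-TZVP plus the class's median, give or take 1.5 kcal/mol, is what to expect at ωB97M-V/def2-TZVP: it held in eight of ten or more of these steps. For this step the sum is 61.3 kcal/mol and the barrier at ωB97M-V/def2-TZVP 62.7 kcal/mol: 1.4 kcal/mol apart, within the allowance; that allowance is the span's longer side: a step can lie beyond the nearer end of the span and within the allowance; with nothing added the two barriers lie 2.0 kcal/mol apart; this step is itself among the 413 steps counted.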